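Every bond you draw at the start is still there at the end, and the two end drawings are alike, atom for atom. A neural network potential named OrbMol v2 provided both geometries and energies. Look first at `[c:8]1(ccc(Cl)cc1)-[c:4]1cc2c(c(oc2[n:6][c:2]1-[c:1]1[c:5]([Cl:7])ccc[cH:3]1)C(=O)CC)N`, molecule A, where a pyridine ring is fused to a furan, and the furan carries an amino group and a propanoyl group. The bond C1-C2 ties that pyridine ring to a benzene ring carrying a chlorine. Now take `[cH:11]1[c:9]([c:14](Cl)cc(Cl)c1)-[c:15]1[n:16]c(NCCNc2ccc([N+]([O-])=O)cn2)nc[c:12]1-[n:13]1nnnc1`, molecule B, where a pyrimidine ring is tied through C15-C9 to a benzene ring carrying two chlorines, and an ethylene chain with a nitrogen at each end leads from the pyrimidine to a nitropyridine. The step, each time, is the passage of two linked aromatic rings through a common plane.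

What flanks the axis? Next to the axis of molecule A, C4 bears an aryl ring, N6 is bare, C5 bears a chlorine and C3 bears a hydrogen. Next to the axis of molecule B, N16 is bare, C12 bears an aryl ring, C11 bears a hydrogen and C14 bears a chlorine. Set those neighbours side by side and you find them alike in kind. The difference lies in the ring carried beside the axis: in the first drawing it is a chlorobenzene bonded through carbon C8, in the second a tetrazole bonded through nitrogen N13.

Now send each ring through. In the flat form of molecule A C5 lines up with N6, and C3 with C4. Going through the plane brings C12 of molecule B past C11 and N16 past C14. Where C5 of molecule A passes N6, Cl7···N6 closes to 2.79 Å at the saddle point. On the edge where C12 of molecule B faces C11, the closest contact at the saddle point is N13···H11 at 2.16 Å. How far does each ring turn? At the saddle point the twist of one ring against the other of molecule A comes to 0°; it is about 70° at the start and about 70° at the end. The twist about C15-C9 of molecule B moves from about 50° through 2° in the transition structure to about 65°. Watch the neighbouring ring as well: a turn about C4-C8 of molecule A comes with the motion, and C12-N13 of molecule B turns as well on the way. The potential approximates ωB97M-V in def2-TZVPD.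

With the motion in hand, you can turn to the energies. Energies are gas-phase electronic energy, counted from the starting minimum. You find a climb of 14.0 kcal/mol to the saddle point for molecule A and a climb of 8.1 kcal/mol to the saddle point for molecule B. Each barrier comes from one starting conformer only. Does either end sit apart from its start? The end of molecule A lies at 0.1 kcal/mol against the start, which counts as level, and end minus start of molecule B comes to 0.7 kcal/mol, and the two count as level. A single saddle point was computed per molecule, and more may exist.

Which molecule gets over more cheaply? Molecule B passes over a barrier 5.9 kcal/mol lower than that of molecule A. Keep the whole of both drawings in view as you read that gap, with the chlorobenzene and the tetrazole, the pyridine and the pyrimidine, and the second chlorine on the benzene ring of the latter. These are different molecules, so a gap in barrier need not come from the axis alone.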